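What sits on the reacting atoms, before any energy is asked for? In `CC[C:1]#[N+:5][N-:2]C` the chain runs from C1 through N5 to N2. C1 carries an ethyl group and N2 carries a methyl group. The middle atom N5 bears the formal positive charge, and the formal negative charge stands on N2. In the alkyne `CS[C:7]#[CH:9]` the triple bond joins C7 and C9. C7 carries a methylthio group and C9 carries a hydrogen. So each molecule has two different ends, and the drawing alone leaves open which end meets which.

Two pairings are possible. The path named substituted carbon at nitrogen is `CC[C:1]#[N+:5][N-:2]C.CS[C:7]#[CH:9]>>CC[c:1]1[n:5][n:2](C)[c:7](SC)[cH:9]1`: C1-C9 forms and N2-C7 forms. In its product `CCc1cc(SC)n(C)n1` the sulfur-bearing carbon is bonded to the methylated nitrogen. The path named substituted carbon at carbon is `CC[C:1]#[N+:5][N-:2]C.CS[C:7]#[CH:9]>>CC[c:1]1[n:5][n:2](C)[cH:9][c:7]1SC`: C1-C7 forms and N2-C9 forms. In its product `CCc1nn(C)cc1SC` the sulfur-bearing carbon is bonded to the ethyl-bearing ring carbon. Both products are five-membered rings with two adjacent nitrogens, and they differ in where the methylthio group stands.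

What would one expect from these structures alone? The forecaster reasoned that the methylthio group would push electron density onto C9. It reasoned that C1 would be the electrophilic terminus and that N2 would carry the excess negative charge. The forecaster argued that pairing C9 with C1 and C7 with N2 would match both the orbital coefficients and the charges. The other pairing was expected to be mismatched. The forecaster expected that the substituted carbon at nitrogen path would have the lower barrier.

The level is ωB97M-V/def2-TZVP//B3LYP-D3(BJ)/def2-SVP in the gas phase, the energies are given in electronic energy and a barrier is counted from the separated molecules, unless something else is named. On the two barriers, the blind forecast that the substituted carbon at nitrogen path would have the lower barrier does not hold: the barrier in electronic energy above the separated molecules at ωB97M-V/def2-TZVP//B3LYP-D3(BJ)/def2-SVP in the gas phase on the substituted carbon at nitrogen path, 4.7 kcal/mol, and that on the substituted carbon at carbon path, 4.3 kcal/mol, are about the same.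

Next come the structures behind those two barriers. At the transition state of the substituted carbon at nitrogen path the reacting atoms form a ring of five atoms. How far apart are the atoms of the new bonds at the top of each path? The optimised structures have 2.30 Å for C1-C9 and 2.56 Å for N2-C7 at the transition state of the substituted carbon at nitrogen path. The other pairing shows 2.43 Å for C1-C7 and 2.34 Å for N2-C9 at the transition state of the substituted carbon at carbon path.

What has to be known next is how much bonding those distances carry. Here the bond orders are of Wiberg's kind, in the IAO basis, at B3LYP-D3(BJ)/def2-SVP. C1-C9 stands at 17% of its change in bond order at the transition state of the substituted carbon at nitrogen path, and N2-C7 stands at 11% of its change in bond order. On the other path, C1-C7 stands at 14% of its change in bond order at the transition state of the substituted carbon at carbon path, and N2-C9 stands at 16% of its change in bond order. Read against each other, at the transition state of the substituted carbon at carbon path, N2-C9 and C1-C7 are about equally far along. Does this place the saddle points near the reactants or near the products? The transition state is early in both paths.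

Can the two barriers be told apart at all? The barrier in electronic energy above the separated molecules at ωB97M-V/def2-TZVP//B3LYP-D3(BJ)/def2-SVP in the gas phase of the substituted carbon at carbon path and that of the substituted carbon at nitrogen path lie 0.4 kcal/mol apart, which counts as about the same. The substituted carbon at carbon path and the substituted carbon at nitrogen path lie too close to name a winner.

What does the method used for the geometries say on its own? The barrier in electronic energy above the separated molecules at B3LYP-D3(BJ)/def2-SVP in the gas phase on the substituted carbon at nitrogen path, 1.0 kcal/mol, and that on the substituted carbon at carbon path, 1.2 kcal/mol, are about the same.

And the two products themselves? The reaction energy in electronic energy between the separate, relaxed molecules of the two sides at ωB97M-V/def2-TZVP//B3LYP-D3(BJ)/def2-SVP in the gas phase on the substituted carbon at nitrogen path, -113.0 kcal/mol, and that on the substituted carbon at carbon path, -113.9 kcal/mol, are about the same.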